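Which bonds have to be made and broken in `CC(=O)[N-:3][N+:5](C)=[CH2:4].CC(=O)[C:8](C)=[CH2:7]>>CC(=O)[N:3]1[N:5](C)[CH2:4][C@@:8](C)(C(C)=O)[CH2:7]1`?

The step drawn here, read from left to right, is a 1,3-dipolar cycloaddition of an azomethine imine to an alkene.

Two new bonds appear on the product side: C4-C8 forms and N3-C7 forms. C4-N5, a double bond in the azomethine imine, drops to a single bond. C8-C7, the double bond of the alkene, drops to a single bond. No atom leaves its partner.

What are the two molecules on the left? In the azomethine imine, N3 is bonded to N5, and it carries an acetyl group and the formal negative charge. N5 carries a methyl group and the formal positive charge, and C4 is a methylene end on N5. In the alkene, C7 is a methylene end, and C8 carries a methyl group and an acetyl group.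

What stands on the right? There is one molecule, with no formal charges, built on a five-membered ring of N3, N5, C4, C8 and C7. The two nitrogens are neighbours in that ring. N3 bears the acetyl group and N5 the methyl group. C4 and C7 are ring methylene carbons. C8 bears a methyl group and an acetyl group, and it is a stereocentre, drawn with one configuration.

Both levels are run on one set of geometries, from B3LYP-D3(BJ)/def2-SVP; the comparison is of electronic energies in the gas phase; a reaction energy is the difference between the separate, relaxed molecules of the two sides.

The reaction energy of this step is -44.0 kcal/mol at B3LYP-D3(BJ)/def2-SVP, -35.0 kcal/mol at B3LYP-D3(BJ)/def2-TZVP; that is a shift of +9.0 kcal/mol.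

Among the 238 steps counted for this class, the shift has its median at +8.8 kcal/mol; +8.0 kcal/mol to +10.1 kcal/mol holds eight of ten; among those counted, this step lies inside that span.

With a further step of this class in hand, add 8.8 kcal/mol to its reaction energy at B3LYP-D3(BJ)/def2-SVP to estimate the one at B3LYP-D3(BJ)/def2-TZVP, with a margin of 1.3 kcal/mol, that span's farthest reach from its median; such a margin covers the move from one level to the other and says nothing of the error left at the second.

This step by the rule: -44.0 kcal/mol plus 8.8 kcal/mol comes to -35.2 kcal/mol; the value computed at B3LYP-D3(BJ)/def2-TZVP is -35.0 kcal/mol, 0.2 kcal/mol away, inside the margin. On the same geometries the more reliable ωB97M-V/def2-TZVP gives this step a reaction energy of -46.3 kcal/mol.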